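`c1(C2[C@H]3[C@@H:6](C=CC=2)[N:3]([C:1](=[O:2])[c:5]2[cH:4]c(OC)c(CNCCO)cc2)[CH2:7]C3)ccccc1`

The part that moves is the bond C1-N3, between the carbonyl carbon and the nitrogen of a five-membered ring. Here is the whole molecule: `c1(C2[C@H]3[C@@H:6](C=CC=2)[N:3]([C:1](=[O:2])[c:5]2[cH:4]c(OC)c(CNCCO)cc2)[CH2:7]C3)ccccc1`. That ring is fused to a six-membered ring holding a phenyl group, and the carbonyl carbon also holds the aryl ring at C5, which carries a methoxy group and an amino alcohol chain. On N3 sit C6, the ring-fusion carbon, and C7, a plain methylene. The step is a rotation around the carbon-nitrogen bond in a tertiary amide. C6 and C7 trade places: C6 is on the side of O2 at the outset, C7 at the finish. Both energies and geometries were produced by a neural network potential named OrbMol v2.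

The forecaster read the axis as a tertiary aryl amide and reasoned that turning it broke the donation of the nitrogen lone pair into the carbonyl, with the ring nitrogen a good donor that favoured a solid barrier. The aryl ring at C5 pulled the other way, competing weakly through conjugation and sitting twisted out of the amide plane, which put benzamides below simple alkyl amides, and the lack of any surroundings to stabilise the polar planar form took the estimate down a little further. The methoxy group, meta to the carbonyl, and the flexible amino alcohol chain, too far away to reach the carbonyl, were set aside as remote. The real asymmetry lay on the nitrogen, where branched C6 was judged happier beside the small O2 than against the aryl ring, and the start was taken as slightly more stable. Sending C6 toward the aryl side was thought to cost little, as the twisted aryl ring relieved much of the clash. At the saddle the forecaster pictured the nitrogen pyramidalising and giving up its partial double bond, which stretched C1-N3.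

Counting starts at the first minimum, with gas-phase electronic energy. The turn from start to finish climbs over a 12.3 kcal/mol barrier. The path began from one starting conformer. For the barrier the guess was 14.5 kcal/mol, 2.2 kcal/mol too high. The end lies 6.2 kcal/mol above the start. The finish sits behind a return barrier of 6.1 kcal/mol. The guess for the end minus the start, 0.7 kcal/mol, proved 5.5 kcal/mol too low. The potential mimics ωB97M-V in def2-TZVPD.

Now the geometry. C1-N3 reads 1.44 Å at the top, against 1.36 Å at the outset and 1.38 Å at the finish. The forecast of 1.44 Å for the axis at the saddle point met the computed value. Look at the nitrogen itself: the angle sum at N3 is 356° at the outset, about 330° at the top and 346° at the finish. At the outset the dihedral angle O2-C1-N3-C7 is about 155°, at the top 61°, at the finish about 0°. The torsion O2-C1-N3-C6 goes from about 0° at the outset to -57° at the top and to about -135° at the finish. At the top both groups on N3 lean toward O2, one on each face of the carbonyl plane. At the outset C1-O2 is 1.22 Å, at the top 1.21 Å, at the finish 1.22 Å. At the top C1-C5 stands at 1.49 Å; it is 1.50 Å at the outset and 1.50 Å at the finish. A turn about C5-C1 comes with the motion. At the outset the tilt about C5-C1, counted from flat, is about 45°, at the top about 10°, at the finish about 50°. Just one of the two ways over the top was followed.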